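`C[C:3](=[O:10])[C:7](c1ccncc1)=[C:8]=[O:2].C[CH:6]=[O:5]`

Bonds to make: O10-C6 and C8-O5, in `C[C:3](=[O:10])[C:7](c1ccncc1)=[C:8]=[O:2].C[CH:6]=[O:5]>>C[C:3]1=[C:7](c2ccncc2)[C:8](=[O:2])[O:5][C@H:6](C)[O:10]1`. Reading the two sides, C6-O5 drops to a single bond, O10-C3 drops to a single bond and C7-C8 drops to a single bond, and C3-C7 rises to a double bond. No atom pair loses its bond altogether. O10 ends up on C6 and O5 ends up on C8, so the two molecules close a ring. The step drawn here, read from left to right, is a [4+2] cycloaddition of an alpha-oxoketene with a carbonyl compound to a 1,3-dioxin-4-one.

How high is the barrier of this step? One saddle point, several correct numbers. Which kind of energy is quoted, and from which zero is it counted? How far apart do the numbers lie?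

Convention for these notes: what follows is electronic energy at ωB97M-V/def2-TZVP on geometries from B3LYP-D3(BJ)/def2-SVP in the gas phase wherever nothing else is named, with each barrier counted from the separated molecules. The calculation puts the step at a barrier of 4.3 kcal/mol in electronic energy above the separated molecules at ωB97M-V/def2-TZVP//B3LYP-D3(BJ)/def2-SVP in the gas phase.

Now the kinds of energy, one at a time, for the same saddle point and the same zero. Zero-point energy comes in with a barrier of 5.8 kcal/mol in electronic energy with zero-point energy above the separated molecules at ωB97M-V/def2-TZVP//B3LYP-D3(BJ)/def2-SVP in the gas phase. Enthalpy gives a barrier of 5.2 kcal/mol in enthalpy above the separated molecules at ωB97M-V/def2-TZVP//B3LYP-D3(BJ)/def2-SVP in the gas phase. Free energy is the next stop, and there the saddle point stands at a barrier of 18.1 kcal/mol in free energy (harmonic, 1 atm) above the separated molecules at ωB97M-V/def2-TZVP//B3LYP-D3(BJ)/def2-SVP in the gas phase. As a shift, going from electronic energy to free energy (harmonic, 1 atm) at B3LYP-D3(BJ)/def2-SVP in the gas phase raises the barrier, counted from the separated molecules, by 13.8 kcal/mol.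

The treatment of low modes after Grimme places each vibration's entropy between that of a harmonic oscillator and that of a free rotor, closer to the rotor the softer the vibration, with zero-point energy and enthalpy left harmonic. With that treatment the count comes to a barrier of 18.7 kcal/mol in free energy (low modes after Grimme, 1 atm) above the separated molecules at ωB97M-V/def2-TZVP//B3LYP-D3(BJ)/def2-SVP in the gas phase. Changing the standard state, the harmonic route gives a barrier of 16.2 kcal/mol in free energy (harmonic, 1 M) above the separated molecules at ωB97M-V/def2-TZVP//B3LYP-D3(BJ)/def2-SVP in the gas phase. The route with the Grimme treatment gives a barrier of 16.8 kcal/mol in free energy (low modes after Grimme, 1 M) above the separated molecules at ωB97M-V/def2-TZVP//B3LYP-D3(BJ)/def2-SVP in the gas phase.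

From where is the barrier counted? Take the other zero: the saddle point then has a barrier of 11.1 kcal/mol in electronic energy above the complex of the two partners at ωB97M-V/def2-TZVP//B3LYP-D3(BJ)/def2-SVP in the gas phase. On the same zero, the free-energy entry is a barrier of 13.7 kcal/mol in free energy (harmonic, 1 M) above the complex of the two partners at ωB97M-V/def2-TZVP//B3LYP-D3(BJ)/def2-SVP in the gas phase. How far apart do the two zeros lie? Counted from the complex of the two partners the barrier in electronic energy at B3LYP-D3(BJ)/def2-SVP in the gas phase is 8.3 kcal/mol higher than counted from the separated molecules. Keep basis-set superposition in mind: with a double-zeta basis, partners that sit close use each other's basis functions, so the complex and the saddle point both come out a few kcal/mol too low relative to the separated molecules.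

Last, where the step leads: the ring of `CC1=C(c2ccncc2)C(=O)O[C@H](C)O1`. The step shows a reaction energy in electronic energy between the minima at the two ends of the path at ωB97M-V/def2-TZVP//B3LYP-D3(BJ)/def2-SVP in the gas phase that comes to -28.0 kcal/mol. It also shows a reaction energy in electronic energy between the minima at the two ends of the path at B3LYP-D3(BJ)/def2-SVP in the gas phase that comes to -27.2 kcal/mol.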